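Note to self, reading the drawing of `N[O:6][C:4](N)=O.C[CH:2]=[CH2:9]>>C[CH:2]([C:4](N)=O)[CH2:9][O:6]N`: C4 carries an amino group and a carbonyl oxygen beside O6, O6 carries an amino group, C2 carries a methyl group and one hydrogen, and C9 is a methylene end.

The class of this step gathers steps that start from two molecules, drawn from a public data set and recomputed at one level, in each of which, as here, a carbon-carbon bond forms, a carbon-oxygen bond forms, a carbon-oxygen bond breaks and a carbon-carbon double bond becomes a single bond. For the class it counts which bonds change and which of them share an atom, nothing else in the molecules; no member has more than 10 non-hydrogen atoms.

The two molecules are a carbonyl compound, `N[O:6][C:4](N)=O`, whose C4-O6 single bond links the carbonyl carbon to an oxygen that also holds nitrogen, and propene, `[CH2:9]=[CH:2]C`, whose C2-C9 double bond is its one multiple bond. Four bonds are in play here, two of them new. C4-O6 breaks. C2-C4 forms, a new carbon-carbon bond that joins the methyl-bearing alkene carbon to the carbonyl carbon. C9-O6 forms, a new carbon-oxygen bond at the methylene end. C2-C9 drops to a single bond. At the saddle point the reacting atoms C2, C4, O6 and C9 form a ring of four atoms. In the product, `C[CH:2]([CH2:9][O:6]N)[C:4](N)=O`, C2 bears a primary amide group with C4 as its carbonyl carbon, and C9 bears an aminooxy group through O6.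

In this class two molecules meet at the saddle point; its barriers here are measured from the separated molecules, at B3LYP-D3(BJ)/def2-SVP, on that level's own geometries and harmonic frequencies, each gas ideal at 1 atm, 298.15 K. Three terms lead from the electronic barrier to the free energy of activation: zero-point energy, thermal enthalpy, and minus the temperature times the entropy, each as a change. This step's barrier: 53.8 kcal/mol in electronic energy, 67.3 kcal/mol in free energy; the correction is +13.5 kcal/mol. Two molecules become one unit at the saddle point, so free motion turns into vibration: the entropy term alone comes to +13.8 kcal/mol. Counted over 170 of the class's steps, the correction has a median of +12.6 kcal/mol; the middle four fifths reach from +9.8 kcal/mol to +14.2 kcal/mol; the step told here lies inside that range. Adding 12.6 kcal/mol to the electronic barrier of each of these steps gave the one in free energy to within 2.8 kcal/mol in at least four cases in five: the margin to keep. Checked on this step itself: 66.4 kcal/mol from the rule, 67.3 kcal/mol from the calculation, a distance of 0.9 kcal/mol, inside the margin.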